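How high is the barrier on the way from these two molecules to the new ring, and where on the path does the transition state lie?

Begin with the ring of five reacting atoms, which the labels mark in the reaction as drawn: `CC(=O)/[CH:9]=[N+:2](/C)[O-:1].C[C:6]#[C:7]c1ccco1>>CC(=O)[C@@H:9]1[N:2](C)[O:1][C:7](c2ccco2)=[C:6]1C`. Going round, that ring runs O1, N2, C9, C6, C7.

On the left, three of these atoms belong to the nitrone. N2 carries a positive formal charge and a methyl group, O1 is bonded to N2 and carries a negative formal charge, and C9 is joined to N2 by a double bond and carries the acetyl group. The other two atoms belong to the alkyne. C6 and C7 are joined by a triple bond, C6 carries a methyl group, and C7 carries a furan ring.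

On the right, the five atoms are closed into one ring and the formal charges are gone. Two bonds form: C9-C6 and O1-C7. C9-N2 drops to a single bond, and C6-C7 is drawn as a double bond. Each substituent stays on its atom: the acetyl group on C9, the methyl groups on N2 and C6, the furan ring on C7.

The step drawn here, read from left to right, is a 1,3-dipolar cycloaddition of a nitrone to an alkyne.

The transition state is s-trans: the non-reacting carbonyl group on C9 has its oxygen on the side of its bond to C9 away from the double bond C9-N2.

Now for energies and bond orders. Unless something else is named, an energy here is an electronic energy at B3LYP-D3(BJ)/def2-SVP in the gas phase and a barrier is counted from the complex of the two partners. The charges are IAO charges and the bond orders are of Wiberg's kind, in the IAO basis.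

Take the two new bonds and watch C9-C6 and O1-C7: 25% of the way along the stretch of the path in which the bonds change, the electronic energy at B3LYP-D3(BJ)/def2-SVP in the gas phase lies 17.2 kcal/mol above the complex of the two partners; C9-C6 measures 2.38 Å (bond order 0.16), O1-C7 measures 2.31 Å (0.15).

Where does the transition state lie? The transition state lies at 42% of the stretch of the path in which the bonds change.

How high is the barrier there? The calculation gives a barrier of 19.8 kcal/mol at B3LYP-D3(BJ)/def2-SVP in the gas phase, in electronic energy, above the complex of the two partners. Beside it stands a barrier of 20.7 kcal/mol at ωB97M-V/def2-TZVP//B3LYP-D3(BJ)/def2-SVP in the gas phase, in electronic energy, above the complex of the two partners.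

How far have the bond changes come at the transition state? Judged by how far the bond changes have come at the transition state, 32% on average (under 40% early, over 60% late), the transition state is early; the per cent of the stretch says where it lies on the way, which is another measure.

Along the path the bonds change in one stage.

Look once more at C9-C6 and O1-C7: 99% of the way along the stretch of the path in which the bonds change, the electronic energy at B3LYP-D3(BJ)/def2-SVP in the gas phase lies 19.9 kcal/mol below the complex of the two partners; C9-C6 measures 1.55 Å (bond order 0.94), O1-C7 measures 1.46 Å (0.95).

From the point at 99% of that stretch the energy has 13.3 kcal/mol yet to fall to the minimum at the product end of the path. For the step as drawn, the calculation arrives at a reaction energy of -33.2 kcal/mol at B3LYP-D3(BJ)/def2-SVP in the gas phase, in electronic energy, between the minima at the two ends of the path.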